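Exam question: for the step `[C@H]12c3cc(O)c4c(c3O[C@H]1c1c([c:5]c(OC[CH:3]=[CH2:4])c(CC=C(C)C)c1)OC2)C=CC(C)(C)O4>>[C@H]12[C@@H](Oc3c2cc(c2c3C=CC(C)(O2)C)O)c2cc(CC=C(C)C)c3[c:5]([C@H:3](CO3)[CH2:4])c2OC1`, which bonds change, how long are they at the saddle point, and how high does the barrier lie?

Answer: C5 is the aromatic ring carbon that carries the unpaired electron, and it bears no hydrogen as drawn. Its two ring neighbours each bear an oxygen: one is the oxygen of the fused ring, and the other is the allyl ether oxygen. From that ether oxygen, a methylene group links to C3, which bears one hydrogen and is double-bonded to the terminal methylene carbon C4. The ring carbon next to the allyl ether carbon carries a prenyl group.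

Comparing the two drawn sides, C3-C5 forms and C4-C3 becomes a single bond. In the product, C3 is a ring member and C4 is a methylene carbon with the unpaired electron.

The drawing shows an attack of an aryl radical on an allyl group that makes a five-membered ring.

How far apart are C3 and C5 at the saddle, and how long is the alkene bond there? The calculation places C3-C5 at 2.37 Å in the transition state, beside C4-C3 at 1.34 Å in the transition state. The open allyl group has C4-C3 of length 1.32 Å at the reactant end of the path. The closed ring has C3-C5 measuring 1.52 Å at the product end, beside C4-C3 at 1.48 Å at the product end.

How high is the barrier, and what is the energy of the whole step?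

Both geometries and energies are those of OrbMol v2, a neural network potential.

For the energies, the scale is gas-phase electronic energy, from the minimum on the reactant side.

The ring closure has a barrier that comes to 1.9 kcal/mol. One initial conformer lies behind the barrier.

The step comes out with a -35.8 kcal/mol reaction energy between the path's two minima. The potential was trained to match ωB97M-V with def2-TZVPD.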